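The bonds to make and break, named by atom label, can be read from this drawing: `C[C:5]#[N+:2][CH2-:8].C/[N:1]=[CH:9]/CCC#N>>C[C:5]1=[N:2][CH2:8][N:1](C)[C@H:9]1CCC#N`. As drawn, from left to right, this step is a 1,3-dipolar cycloaddition of a nitrile ylide to an imine. On the ylide side, `[CH2-:8][N+:2]#[C:5]C`, C5 carries a methyl group and a triple bond to N2, N2 carries the formal positive charge, and C8 is a methylene end with the formal negative charge. On the imine side, `C/[N:1]=[CH:9]/CCC#N`, N1 carries a methyl group and a double bond to C9, and C9 carries one hydrogen and a two-carbon chain ending in a cyano group. Two bonds have to be made. C5-C9 joins the methyl-bearing carbon of the ylide to the imine carbon, and C8-N1 joins the methylene end of the ylide to the imine nitrogen. C9-N1 drops to a single bond. The product, `C[C:5]1=[N:2][CH2:8][N:1](C)[C@H:9]1CCC#N`, is an uncharged five-membered ring of C5, N2, C8, N1 and C9, with a double bond between C5 and N2 and a drawn stereocentre at C9. Measured from the separated molecules, the two barriers share one level, B3LYP-D3(BJ)/def2-SVP in the gas phase, which also gave geometries and harmonic frequencies; in this class two molecules meet at the saddle point. At absolute zero the vibrations still hold energy, the zero-point energy; its change up to the saddle point corrects the electronic barrier. +1.2 kcal/mol: that is the correction of this step, whose barrier is 3.3 kcal/mol in electronic energy and 4.5 kcal/mol with zero-point energy. Among 30 steps of this class the correction runs from +1.3 kcal/mol to +2.0 kcal/mol in four cases of five, with +1.7 kcal/mol as its median; the step told here lies under that range. Adding 1.7 kcal/mol to the electronic barrier of each of these steps gave the one with zero-point energy to within 0.4 kcal/mol in at least four cases in five: the margin to keep. Tried on this step: 3.3 kcal/mol and 1.7 kcal/mol add up to 5.0 kcal/mol; the calculation gives 4.5 kcal/mol: 0.5 kcal/mol off, outside the margin.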